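In `N#CC[C:8]#[N+:5][S-:3].N#CC[N:7]=[CH2:1]>>N#CC[C:8]1=[N:5][S:3][CH2:1][N:7]1CC#N`, two bonds have to be made, C8-N7 and S3-C1. No bond is drawn as breaking outright. The triple bond C8-N5 becomes a double bond, and N7-C1 drops to a single bond. The step drawn here, read from left to right, is a 1,3-dipolar cycloaddition of a nitrile sulfide to an imine. Partner A is `N#CC[C:8]#[N+:5][S-:3]`, which bears S3, N5 and C8, and partner B is `[CH2:1]=[N:7]CC#N`, which bears C1 and N7. Partner A carries a formal plus on N5 and a formal minus on S3, and a cyanomethyl group stands on C8, the carbon that has to take up the new link to nitrogen. Partner B carries another cyanomethyl group on N7, and C1 is an unsubstituted methylene end. The drawn product holds a five-membered ring, with one cyanomethyl group on each of two adjacent ring atoms.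

By bond order is meant the Wiberg bond order in the IAO basis, by charge the IAO charge, at B3LYP-D3(BJ)/def2-SVP. Several matters stay open in the drawing. How long are the new contacts at the saddle point, how far has each bond come, and does one run ahead of the other? Which frontier pairing has the narrower gap? What does it cost to bend each partner into shape? How high is the barrier, and where does the step end?

The optimised saddle point has 2.10 Å for C8-N7 and 2.72 Å for S3-C1 at the transition state. The path finishes with a C8-N7 distance of 1.40 Å at the product end of the path and an S3-C1 distance of 1.85 Å. In terms of electron sharing, the bond order of C8-N7 at the transition state, 0.29, and that of S3-C1, 0.27, are about the same. The two forming bonds have made 26% of their change in bond order on average at the transition state. C8-N7 and S3-C1 are about equally far along at the transition state, and this is an early transition state. For the multiple bonds of the two partners, the saddle point has C8-N5 with a bond order of 2.23 at the transition state and N7-C1 with a bond order of 1.70.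

Turning to the orbitals of the separate partners, the gap from the HOMO of partner B to the LUMO of partner A at B3LYP-D3(BJ)/def2-SVP, 6.6 eV, is larger than the gap from the HOMO of partner A to the LUMO of partner B at B3LYP-D3(BJ)/def2-SVP, 5.2 eV. What charges do the two atoms of S3-C1 carry along the way? The sulfur end has -0.12 e on S3 at the reactant end of the path and -0.03 e on S3 at the transition state. The methylene end has -0.08 e on C1 at the reactant end of the path and -0.12 e on C1 at the transition state.

The remaining questions concern energies. The level is ωB97M-V/def2-TZVP//B3LYP-D3(BJ)/def2-SVP in the gas phase and the energies are given in electronic energy, unless something else is named; a barrier is counted from the complex of the two partners. On the cost of bending each partner into its saddle-point shape, the electronic distortion energy of partner B at B3LYP-D3(BJ)/def2-SVP in the gas phase, 3.5 kcal/mol, is smaller than that of partner A, 14.0 kcal/mol. Opposite these costs stands an electronic interaction energy of -23.3 kcal/mol between the two distorted partners at the transition state at B3LYP-D3(BJ)/def2-SVP in the gas phase.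

For the height of the step itself, the calculation gives a 10.3 kcal/mol barrier in electronic energy above the complex of the two partners at ωB97M-V/def2-TZVP//B3LYP-D3(BJ)/def2-SVP in the gas phase. Once the ring has closed, the step ends with a reaction energy in electronic energy between the minima at the two ends of the path at ωB97M-V/def2-TZVP//B3LYP-D3(BJ)/def2-SVP in the gas phase that comes to -41.1 kcal/mol.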